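Which bonds change when this dihydroarene meets this alkene, and how high is the barrier of the step?

Start from the drawing: `CC(=O)[C:4]1=[CH:9][CH2:5][CH2:13][CH:7]=[C:2]1C.N#C/[CH:1]=[CH:3]\C#N>>CC(=O)[c:4]1[cH:9][cH:5][cH:13][cH:7][c:2]1C.N#C[CH2:1][CH2:3]C#N`.

As drawn, from left to right, this step is a transfer of two hydrogens from a dihydroarene to an alkene, drawn as one step.

The left-hand molecule is a six-membered carbon ring. C4 carries an acetyl group and C2, its ring neighbour, carries a methyl group. The ring's two drawn double bonds are C4-C9 and C7-C2, and C9 and C7 each bear one hydrogen. The rest of the ring is a pair of neighbouring methylene carbons: C5, bonded to C9, and C13, bonded to C7. Each of these two carbons bears two hydrogens, and one on each is transferred: H5 on C5 and H13 on C13.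

The second molecule is a short chain with a cis double bond, C1-C3. Each of these two carbons bears one hydrogen and one cyano group.

Now the changes. H5-C5 breaks and H5-C1 forms. C13-H13 breaks and H13-C3 forms. C1-C3 drops to a single bond. C5-C13 gains double-bond character, as do C5-C9, C13-C7 and C2-C4.

What is new on the right is a benzene ring, with C4-C9 and C7-C2 now among its ring bonds, the acetyl and methyl groups on neighbouring carbons, and one hydrogen each on C5 and C13. Beside it stands a saturated chain in which C1 and C3 are methylene carbons, each still bearing its cyano group.

In the steps of this class two molecules meet at the saddle point; either barrier is a height above the separated molecules; energies, harmonic frequencies and geometries are from B3LYP-D3(BJ)/def2-SVP, each gas ideal, 1 atm, 298.15 K.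

To reach a free energy of activation the electronic barrier is corrected for zero-point energy, for thermal enthalpy and, through minus the temperature times its change, for entropy.

The electronic barrier of this step, 19.1 kcal/mol, becomes 28.5 kcal/mol in free energy: the correction amounts to +9.4 kcal/mol.

At the saddle point the two partners travel and tumble as one body; the free motion that is lost shows in the entropy term, +13.3 kcal/mol by itself.

50 of this class's steps give a median correction of +8.7 kcal/mol; their middle four fifths span +8.4 kcal/mol to +9.8 kcal/mol; the step told here lies inside that range.

Add 8.7 kcal/mol to a further step's electronic barrier to estimate its barrier in free energy; of the class's counted steps at least four in five lay within the margin, 1.1 kcal/mol.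

Here: 27.8 kcal/mol by the sum, 28.5 kcal/mol by the calculation: 0.7 kcal/mol apart, inside the margin. This step's electronic barrier is better taken from ωB97M-V/def2-TZVP, which on the same geometries gives 30.1 kcal/mol.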